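Let us put the step on the board: `C[C@]12CCCC(C)([C@@H]1[C@H](OC(/C=C/C=C/C=C/C)=O)[CH:4]=[C:7]([C:3]2O)CO)C.[CH:9](=[CH2:1])C#N>>C1C(C)([C@@H]2[C@@H]([CH:4]=[C:7]([C@:3](O)([C@]2(CC1)C)[CH2:1][CH:9]C#N)CO)OC(/C=C/C=C/C=C/C)=O)C`. The forecaster thought of C3 as an allylic radical centre, and it reasoned that the oxygen lone pair should stabilise that centre too. As drawn, the step is an attack of a carbon radical on an alkene that bears an acceptor group.

What can we read off the drawing? The substrate has two six-membered rings sharing a bond. One ring holds C3, C7 and C4, and C4 is drawn double-bonded to C7. C3 carries the hydroxyl group, and C7 carries the hydroxymethyl group. The ester on the same ring has three carbon-carbon double bonds in its acid part, and that chain is drawn unchanged on both sides. In the acrylonitrile, C1 is the unsubstituted end of the alkene and C9 bears the cyano group. One bond forms, C3-C1, and the product is drawn with its radical centre at C9. From the structures alone we ask for two things: a barrier, and the C3-C1 distance at the transition state.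

The forecaster expected the cyano group to stabilise the new radical at C9. It reasoned that the oxygen-bearing radical should be well matched in polarity with the alkene, and that charge transfer should lower the barrier. Against that, the forecaster expected a cost for giving up the allylic delocalisation. It expected a further cost for pyramidalising C3 beside the quaternary ring-fusion carbon. The forecaster judged that the driving force should be small. It reasoned that a stabilised radical with a small driving force should meet a real electronic barrier. It argued that tightening the bound partners into the transition state should add some free energy on top. For the length, the forecaster inferred a transition state somewhat later than for reactive alkyl radicals. It reasoned that repulsion around C3 should keep C1 from coming very close.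

We turn to the calculation: counting starts at the complex of the two partners, in gas-phase free energy (Grimme's treatment of low modes, at 298 K and 1 atm). The neural network potential OrbMol v2 produced coordinates and energies.

How high is the step? The computation gives a barrier of 18.7 kcal/mol. The blind guess of 14.5 kcal/mol for the barrier ended up 4.2 kcal/mol too low. Beside it on the board we write a reaction energy of 3.2 kcal/mol between the two end minima. The start is one located arrangement of the partners, in one conformer, which need not be the lowest.

Now the structures, picture by picture. The reactant has C1-C9 at 1.33 Å at the path's start, a C7-C3 distance of 1.39 Å in the path's first minimum and a C4-C7 distance of 1.38 Å at the path's reactant end. The product has a C1-C9 separation of 1.49 Å at the product end of the path, a C7-C3 distance of 1.52 Å at the path's end and a C4-C7 distance of 1.32 Å at the product end of the path. Its new bond shows a C3-C1 separation of 1.58 Å at the product end. Between these two pictures stands the saddle point, with C1-C9 at 1.38 Å at the saddle point, a C7-C3 distance of 1.47 Å at the transition state and a C4-C7 distance of 1.34 Å at the transition state. That leaves the new bond, where the computed structure shows a C3-C1 length of 2.15 Å in the transition structure. The forecast of 2.25 Å for C3-C1 was 0.10 Å too long. The potential approximates ωB97M-V in def2-TZVPD.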